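Which bonds change in this step, and what barrier does it carry? In `CC[N+:9](=[CH2:7])[O-:5].C[N:4]=[CH2:1]>>CC[N:9]1[CH2:7][N:4](C)[CH2:1][O:5]1`, an ethyl group sits on N9, which carries the formal positive charge and is bonded to O5, the atom with the formal negative charge, and double-bonded to C7, a methylene carbon. In the second molecule, a methyl group sits on N4, and C1, double-bonded to N4, is a methylene carbon too. The step drawn here, read from left to right, is a 1,3-dipolar cycloaddition of a nitrone to an imine. C7-N4 forms and O5-C1 forms, two new bonds. C7-N9 drops to a single bond, and N4-C1 drops to a single bond. The product carries no formal charge, and in its ring of five atoms C7 stands between N9 and N4, and C1 between N4 and O5. The transition state is endo. The barriers told here are electronic energies, all at B3LYP-D3(BJ)/def2-SVP; nothing was optimised in a solvent model: the gas-phase geometries are kept, and the energy in such a model is computed on them as they are; the zero of every barrier is the separated molecules. This step's barrier is 5.7 kcal/mol in the gas phase and 7.2 kcal/mol in a conductor-like polarizable continuum model of toluene, and the shift is +1.5 kcal/mol. Taking the 63 counted steps of the class together, eight of ten shifts lie from +1.2 kcal/mol to +2.5 kcal/mol, around a median of +1.9 kcal/mol; this step is one of the counted; it lies within that span. With a further step of the class in view, the barrier in the gas phase plus 1.9 kcal/mol serves as the estimate of the one in the conductor-like model of toluene; that estimate has a margin of 0.7 kcal/mol, the span's greatest distance from the median; the margin is on the shift alone, not on how true the continuum model is. This step's barrier by the rule is 5.7 kcal/mol plus 1.9 kcal/mol, which is 7.6 kcal/mol; in the conductor-like model of toluene the calculation finds 7.2 kcal/mol; the two lie 0.4 kcal/mol apart, inside the margin; had nothing been added, 1.5 kcal/mol would lie between the two.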